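Read as drawn, `FC(F)(F)c1cccc([C:5]#[N+:8][O-:7])c1.C[C:1](F)=[CH2:2]>>C[C@@:1]1(F)[O:7][N:8]=[C:5](c2cccc(C(F)(F)F)c2)[CH2:2]1` puts a benzene ring with a meta trifluoromethyl group on C5, which is triply bonded to N8, with O7 at the end of the chain. On the alkene, C1 carries a methyl group and a fluorine, while C2 is a bare methylene end. The step drawn here, read from left to right, is a 1,3-dipolar cycloaddition of a nitrile oxide to an alkene. C5-C2 and O7-C1 are the two new bonds, C5-N8 drops to a double bond, and C2-C1 drops to a single bond. The new ring holds C1, O7, N8, C5 and C2, five atoms in all.

The forecaster reasoned that the trifluoromethyl group would make the nitrile oxide a somewhat better electrophilic partner for the fluoroalkene. It thought that the substituents on C1 would exact some cost as O7 approached; it reasoned that the small oxygen end should keep this from strongly retarding the reaction. The reaction energy should be negative, with two new sigma bonds in place of two pi bonds. The fluorine on C1 next to the ring oxygen was thought to add further stabilisation.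

How high, then, is the saddle point? Barriers are counted from the separated molecules; unless something else is named they are given in electronic energy, in the gas phase, at ωB97M-V/def2-TZVP//B3LYP-D3(BJ)/def2-SVP. The calculation places the step at a barrier of 14.1 kcal/mol in electronic energy above the separated molecules at ωB97M-V/def2-TZVP//B3LYP-D3(BJ)/def2-SVP in the gas phase. The blind forecast of 13.0 kcal/mol for the barrier in electronic energy above the separated molecules at ωB97M-V/def2-TZVP//B3LYP-D3(BJ)/def2-SVP in the gas phase came out 1.1 kcal/mol too low, which counts as a hit.

That figure is one of several for the same saddle point. Zero-point energy brings a barrier of 14.7 kcal/mol in electronic energy with zero-point energy above the separated molecules at ωB97M-V/def2-TZVP//B3LYP-D3(BJ)/def2-SVP in the gas phase. The enthalpy of activation is the difference in enthalpy between the saddle point and the starting molecules, with zero-point energy, thermal energy and the pressure-volume term added to the electronic energy. For this quantity the step has a barrier of 14.4 kcal/mol in enthalpy above the separated molecules at ωB97M-V/def2-TZVP//B3LYP-D3(BJ)/def2-SVP in the gas phase. The next kind of energy is free energy, where the step shows a barrier of 27.5 kcal/mol in free energy (harmonic, 1 atm) above the separated molecules at ωB97M-V/def2-TZVP//B3LYP-D3(BJ)/def2-SVP in the gas phase. Grimme's treatment of the low modes brings a barrier of 28.1 kcal/mol in free energy (low modes after Grimme, 1 atm) above the separated molecules at ωB97M-V/def2-TZVP//B3LYP-D3(BJ)/def2-SVP in the gas phase. The change of standard state then gives a barrier of 26.2 kcal/mol in free energy (low modes after Grimme, 1 M) above the separated molecules at ωB97M-V/def2-TZVP//B3LYP-D3(BJ)/def2-SVP in the gas phase.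

The count may also begin at the pair of molecules held in contact at the reactant end of the path. From that zero the step has a barrier of 19.1 kcal/mol in electronic energy above the complex of the two partners at ωB97M-V/def2-TZVP//B3LYP-D3(BJ)/def2-SVP in the gas phase. The same zero, in the last kind of free energy above, yields a barrier of 20.0 kcal/mol in free energy (low modes after Grimme, 1 M) above the complex of the two partners at ωB97M-V/def2-TZVP//B3LYP-D3(BJ)/def2-SVP in the gas phase.

Where does the step lead? The path closes with a reaction energy of -53.8 kcal/mol in electronic energy between the minima at the two ends of the path at ωB97M-V/def2-TZVP//B3LYP-D3(BJ)/def2-SVP in the gas phase. The same two minima show a reaction energy of -43.6 kcal/mol in electronic energy between the minima at the two ends of the path at B3LYP-D3(BJ)/def2-SVP in the gas phase. The step carries a reaction energy of -58.8 kcal/mol in electronic energy between the separate, relaxed molecules of the two sides at ωB97M-V/def2-TZVP//B3LYP-D3(BJ)/def2-SVP in the gas phase. The blind forecast of -46.0 kcal/mol for the reaction energy in electronic energy between the separate, relaxed molecules of the two sides at ωB97M-V/def2-TZVP//B3LYP-D3(BJ)/def2-SVP in the gas phase came out 12.8 kcal/mol too high.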